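`F[C:3]([CH+]/[CH:2]=[CH:6]/[Cl:7])=[CH2:8]`

The bond to make is C8-C6, and no bond has to break, as the drawing `F[C:3]([CH+]/[CH:2]=[CH:6]/[Cl:7])=[CH2:8]>>F[C+:3]1C=[CH:2][C@H:6]([Cl:7])[CH2:8]1` shows. C8-C3 drops to a single bond, and C2-C6 drops to a single bond. The unlabelled carbon between C3 and C2 ends up doubly bonded to C2. The product holds a ring of five carbon atoms, with the positive charge drawn on the carbon that bears fluorine.

As drawn, from left to right, this step is a 4 pi electrocyclic ring closure of a pentadienyl cation.

How high is the barrier of this step? Does that figure stay put when the kind of energy changes? What do other methods give on the very same structures? And where does the step lead?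

One convention comes first: what follows is electronic energy at ωB97M-V/def2-TZVP on geometries from B3LYP-D3(BJ)/def2-SVP in the gas phase wherever nothing else is named, with each barrier counted from the reactant at its lowest located minimum. On that footing the saddle point carries a 12.8 kcal/mol barrier in electronic energy above the reactant at its lowest located minimum at ωB97M-V/def2-TZVP//B3LYP-D3(BJ)/def2-SVP in the gas phase.

Bare electronic energy is the bottom rung of a ladder of corrections. The next rung brings a 12.4 kcal/mol barrier in electronic energy with zero-point energy above the reactant at its lowest located minimum at ωB97M-V/def2-TZVP//B3LYP-D3(BJ)/def2-SVP in the gas phase. Going from electronic energy to electronic energy with zero-point energy at B3LYP-D3(BJ)/def2-SVP in the gas phase moves the barrier, counted from the reactant at its lowest located minimum, by 0.4 kcal/mol, which counts as about the same. Enthalpy comes after that, with an 11.7 kcal/mol barrier in enthalpy above the reactant at its lowest located minimum at ωB97M-V/def2-TZVP//B3LYP-D3(BJ)/def2-SVP in the gas phase. Here the shift has a direction: going from electronic energy to enthalpy at B3LYP-D3(BJ)/def2-SVP in the gas phase lowers the barrier, counted from the reactant at its lowest located minimum, by 1.1 kcal/mol.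

Free energy is the top of the ladder, and it comes in several versions. A standard state is the fixed reference, a concentration for a dissolved species, at which every species is counted. With harmonic modes at the pressure standard, the calculation arrives at a 13.4 kcal/mol barrier in free energy (harmonic, 1 atm) above the reactant at its lowest located minimum at ωB97M-V/def2-TZVP//B3LYP-D3(BJ)/def2-SVP in the gas phase. Switching to the concentration standard state brings a 13.4 kcal/mol barrier in free energy (harmonic, 1 M) above the reactant at its lowest located minimum at ωB97M-V/def2-TZVP//B3LYP-D3(BJ)/def2-SVP in the gas phase. Treating the low modes after Grimme brings a 13.3 kcal/mol barrier in free energy (low modes after Grimme, 1 atm) above the reactant at its lowest located minimum at ωB97M-V/def2-TZVP//B3LYP-D3(BJ)/def2-SVP in the gas phase, and the concentration standard state then brings a 13.3 kcal/mol barrier in free energy (low modes after Grimme, 1 M) above the reactant at its lowest located minimum at ωB97M-V/def2-TZVP//B3LYP-D3(BJ)/def2-SVP in the gas phase.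

Now hold the structures still and change only the method that prices them. Keeping the structures of the saddle point and of the minima on both sides as B3LYP-D3(BJ)/def2-SVP gave them, the barrier in electronic energy above the reactant at its lowest located minimum in the gas phase is 16.1 kcal/mol at B3LYP-D3(BJ)/def2-SVP, 15.3 kcal/mol at B3LYP-D3(BJ)/6-31G(d), 14.2 kcal/mol at ωB97X-D/6-311+G(d,p), 14.5 kcal/mol at ωB97X-D/def2-SVP and 12.8 kcal/mol at ωB97M-V/def2-TZVP. Each change can also be set against the starting method. Keeping the functional, in electronic energy in the gas phase, the change from B3LYP-D3(BJ)/def2-SVP to B3LYP-D3(BJ)/6-31G(d)//B3LYP-D3(BJ)/def2-SVP moves the barrier, counted from the reactant at its lowest located minimum, by 0.8 kcal/mol, which counts as about the same. Changing the functional, in electronic energy in the gas phase, the change from B3LYP-D3(BJ)/def2-SVP to ωB97X-D/def2-SVP//B3LYP-D3(BJ)/def2-SVP lowers the barrier, counted from the reactant at its lowest located minimum, by 1.6 kcal/mol. With the other basis set as well, in electronic energy in the gas phase, the change from B3LYP-D3(BJ)/def2-SVP to ωB97X-D/6-311+G(d,p)//B3LYP-D3(BJ)/def2-SVP lowers the barrier, counted from the reactant at its lowest located minimum, by 1.9 kcal/mol.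

That leaves where the step leads. The step shows a -20.2 kcal/mol reaction energy in electronic energy between the minima at the two ends of the path at B3LYP-D3(BJ)/def2-SVP in the gas phase. The step has a -26.8 kcal/mol reaction energy in electronic energy between the minima at the two ends of the path at ωB97M-V/def2-TZVP//B3LYP-D3(BJ)/def2-SVP in the gas phase.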